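Every bond survives the step, and the start and the end carry one drawing, both in molecule A, `[C:6](c1[c:1]2[c:8](-[c:7]3[cH:4]c(OC)c(c[c:2]3[Cl:9])Cl)[n:5]c(nc2[nH]c1C)C)#N`, and in molecule B, `[c:17]1(ccc[n:15][c:12]1-[c:10]1[cH:11]n([C@@H]2O[C@@H]([C@@H](O)[C@H]2O)CO)c2[c:18]1c([CH3:14])ncn2)[Cl:16]`. In each the step is a biaryl-type turn through the plane. Both axes join a pyrrolopyrimidine core, a five-membered ring fused to a six-membered ring, to a separate six-membered ring. The origin of the energies and geometries is a neural network potential, OrbMol v2. At the moving part the drawings part ways: in molecule A the axis leaves the six-membered ring of the core and reaches a benzene ring, while in molecule B it leaves the five-membered ring of the core and reaches a pyridine ring. These molecules differ in more than the groups next to the axis. Molecule A carries a methoxy group, a cyano group and two methyl groups, whereas molecule B carries a sugar ring on the pyrrole nitrogen and one methyl group.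

Molecule A comes first. Around C8-C7 of molecule A, C2 bears a chlorine, C4 bears a hydrogen, C1 belongs to a fused ring and N5 is bare. The benzene ring holds a second chlorine, and C4 stands next to the carbon bearing the methoxy group. At the top of the barrier C1 of molecule A faces C4 and N5 faces C2. The cyano carbon C6 hangs from the pyrrole carbon bonded to C1, and N5 stands between C8 and a pyrimidine carbon bearing a methyl group. Gas-phase electronic energy is meant, counted from the starting minimum. The turn costs a barrier of 11.4 kcal/mol for molecule A. One starting conformer of each molecule was followed. The end of molecule A lies at 0.1 kcal/mol against the start, which counts as level. The twist of one ring against the other of molecule A goes from about 55° in the starting form to 1° at the top of the barrier and to about 55° in the final form. Where C1 of molecule A passes C4, the nearest approach is C6···H4 at 2.19 Å. At the top of the barrier, where N5 of molecule A meets C2, N5···Cl9 is down to 2.78 Å. C8-C7 of molecule A is 1.48 Å in the starting form, 1.50 Å at the top of the barrier and 1.48 Å in the final form. The potential mimics ωB97M-V with def2-TZVPD.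

Molecule B follows. Around C10-C12 of molecule B, C17 bears a chlorine, N15 is bare, C18 belongs to a fused ring and C11 bears a hydrogen. Its chlorine shares a ring with the bare nitrogen, whereas in molecule A those two sit on opposite rings. At the top of the barrier C18 of molecule B faces N15 and C11 faces C17. The methyl group holding H14 sits on the pyrimidine carbon bonded to C18, and C11 is bonded to the pyrrole nitrogen that carries the sugar ring. The turn here takes a climb of 4.8 kcal/mol to the saddle point for molecule B. End minus start of molecule B is 0.0 kcal/mol, too little to call one the lower. The twist of one ring against the other of molecule B goes from about 45° in the starting form to 0° at the top of the barrier and to about 45° in the final form. Where C18 of molecule B passes N15, the nearest approach is H14···N15 at 2.51 Å. On the edge where C11 of molecule B faces C17, the closest contact at the top of the barrier is H11···Cl16 at 2.41 Å. C10-C12 of molecule B is 1.47 Å at all three points. Each molecule has a single computed saddle point here, and more may exist. Set side by side, the two cases describe one kind of turn across two different sets of edges. The barrier of molecule A is 6.6 kcal/mol higher than that of molecule B.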